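You asked: what does swapping the methyl group on the alkyne for a trifluoromethyl group do to this ring closure?

Let us start with what the drawing shows. The trifluoromethyl reaction is `COC(=O)C[N-:4]/[N+:7](C)=[N:1]/C.FC(F)(F)[C:9]#[CH:5]>>COC(=O)C[N:4]1[N:7](C)[N:1](C)[CH:5]=[C:9]1C(F)(F)F`, and the methyl member uses the alkyne `[CH:5]#[C:9]C` with the same chain of three nitrogens. In that chain, N4 carries the ester-bearing methylene group and a formal negative charge. N7 in the middle carries a methyl group and a formal positive charge, and N1 at the other end carries a methyl group. On the alkyne, C5 bears a hydrogen, and C9 bears the group that we vary. Two bonds form, N1-C5 and N4-C9, and a ring of five atoms closes. The varied group therefore sits directly on an atom that gains a bond.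

From the structures alone, the forecaster reasoned that the filled orbital of the nitrogen chain would do the main work. The barrier should fall with a better acceptor alkyne. A trifluoromethyl group should pull the alkyne orbitals down, and a methyl group should push them up. Two costs should pull the other way. The forecaster pictured some cost from the size of the trifluoromethyl group on C9. N4 bonding to C9 would also be short of the orientation that such a group should favour most. These costs were expected to reduce the electronic advantage and leave part of it. The forecaster concluded that the trifluoromethyl member would have the lower barrier, and it guessed a figure for the gap.

Now the energies: unless the sentence names something else, read every energy as electronic energy at ωB97M-V/def2-TZVP on geometries from B3LYP-D3(BJ)/def2-SVP in the gas phase and every barrier as measured from the separated molecules. The blind forecast that the trifluoromethyl member would have the lower barrier holds: the barrier in electronic energy above the separated molecules at ωB97M-V/def2-TZVP//B3LYP-D3(BJ)/def2-SVP in the gas phase for the methyl member, 28.8 kcal/mol, is higher than that for the trifluoromethyl member, 21.3 kcal/mol. On the size of the gap, the blind forecast of 3.0 kcal/mol for the gap by which the trifluoromethyl member would lie below the other, both barriers taken in electronic energy above the separated molecules at ωB97M-V/def2-TZVP//B3LYP-D3(BJ)/def2-SVP in the gas phase, came out 4.5 kcal/mol too small. From one member to the other, the barrier in electronic energy above the separated molecules at ωB97M-V/def2-TZVP//B3LYP-D3(BJ)/def2-SVP in the gas phase of the methyl member lies 7.5 kcal/mol above that of the trifluoromethyl member. For comparison, the barrier in electronic energy above the separated molecules at B3LYP-D3(BJ)/def2-SVP in the gas phase for the methyl member, 22.9 kcal/mol, is higher than that for the trifluoromethyl member, 14.1 kcal/mol.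

Now look at each transition state. The group stands on C9. The bond to ask about next is N4-C9. N4-C9 at the transition state of the methyl member, 2.25 Å, is shorter than that bond at the transition state of the trifluoromethyl member, 2.35 Å. To say how far a bond has come, we need a yardstick: by bond order is meant the Wiberg bond order in the IAO basis, at B3LYP-D3(BJ)/def2-SVP. On that scale, N4-C9 stands at 23% of its change in bond order at the transition state of the trifluoromethyl member, and N4-C9 stands at 28% of its change in bond order at the transition state of the methyl member.

Then comes the other new bond, at the carbon that bears the hydrogen. N1-C5 at the transition state of the methyl member, 2.06 Å, is longer than that bond at the transition state of the trifluoromethyl member, 2.00 Å. The share of its change in bond order that N1-C5 has made at the transition state of the trifluoromethyl member, 34%, and that at the transition state of the methyl member, 35%, are about the same.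

Next, hold each member on its own and set its two forming bonds side by side. N4-C9 at the transition state of the trifluoromethyl member, 2.35 Å, is longer than N1-C5, 2.00 Å, and N1-C5 at the transition state of the methyl member, 2.06 Å, is shorter than N4-C9, 2.25 Å. Along the path, the transition state is early in both members.

The step ends in the rings `COC(=O)CN1C(C(F)(F)F)=CN(C)N1C` and `COC(=O)CN1C(C)=CN(C)N1C`, and the reaction energy in electronic energy between the separate, relaxed molecules of the two sides at ωB97M-V/def2-TZVP//B3LYP-D3(BJ)/def2-SVP in the gas phase for the methyl member, -51.9 kcal/mol, is higher than that for the trifluoromethyl member, -59.6 kcal/mol.

Does the N1-C5 distance at the transition state go along with the barrier here?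

In this pair the lower barrier in electronic energy above the separated molecules at ωB97M-V/def2-TZVP//B3LYP-D3(BJ)/def2-SVP in the gas phase goes with the shorter N1-C5 distance at the transition state.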